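Start with the groups on the reacting atoms, which you can read straight off the drawing: `Brc1ccc(C2([S@H+:8][SiH2-:5])CC2)cc1>>Brc1ccc(C2([S:8][SiH3:5])CC2)cc1`. The step drawn here, read from left to right, is a shift of a hydrogen from sulfur to silicon in the Lewis adduct of a silylene with a single thiol molecule, the second half of the insertion into the S-H bond, computed in the gas phase. What do you find on the left, in `[SiH2-:5][SH+:8]C1(c2ccc(Br)cc2)CC1`? Sulfur S8 has three partners: the hydrogen H8, the silicon Si5 and a carbon of a three-membered ring. That ring carbon also bears a benzene ring with a bromine in the para position. Si5 has two hydrogens of its own beside S8, which gives it three bonds as drawn. S8 is drawn with a formal positive charge and Si5 with a formal negative charge, and the two cancel in a molecule that is neutral overall. And on the right, in `[SiH3:5][S:8]C1(c2ccc(Br)cc2)CC1`? This is a sulfide: S8 now links the ring carbon to a silyl group and has two bonds. Si5 has four bonds, three of them to hydrogen, and H8 is one of those three. Neither atom carries a formal charge here. Which bonds change? Si5-H8 is the new bond, and S8-H8 breaks. Each reaction energy is taken between the reactant and the product, each at its lowest located minimum; the geometries come from B3LYP-D3(BJ)/def2-SVP and stay the same at both levels; all energies are electronic energies in the gas phase. From B3LYP-D3(BJ)/def2-SVP to ωB97M-V/def2-TZVP this step's reaction energy goes from -44.4 kcal/mol to -45.5 kcal/mol: a shift of -1.1 kcal/mol. Among the 141 steps counted for this class, the shift has a median of -1.7 kcal/mol, eight of ten from -2.5 kcal/mol to -0.9 kcal/mol; this step, one of those counted, lies inside that span. For a further step in this class, the reaction energy at ωB97M-V/def2-TZVP is estimated as the one at B3LYP-D3(BJ)/def2-SVP less 1.7 kcal/mol; 0.8 kcal/mol is the margin, as far as that span reaches from the median; that margin is on the change of level alone. Worked on this step, -44.4 kcal/mol less 1.7 kcal/mol makes -46.1 kcal/mol, where ωB97M-V/def2-TZVP gives -45.5 kcal/mol, 0.6 kcal/mol away, inside the margin; without the median shift the two values lie 1.1 kcal/mol apart.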